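Which bonds change in the step `COC(=O)C[N-:9]/[N+:7](C)=[N:2]/C.Cl[C:5]#[CH:6]>>COC(=O)C[N:9]1[N:7](C)[N:2](C)[C:5](Cl)=[CH:6]1`, and what stands at the reacting atoms? As drawn, from left to right, this step is a 1,3-dipolar cycloaddition of an azimine to an alkyne. Bonds N2-C5 and N9-C6 have to be made, and no drawn bond is broken outright. N2-N7 drops to a single bond, and C5-C6, drawn triple in the alkyne, is drawn double in the product. The azimine is an open chain of three nitrogen atoms, N9, N7 and N2. N9, the end with the negative formal charge, carries a methylene group, and that methylene group carries a methyl ester. N7, the middle atom with the positive formal charge, carries a methyl group, and so does N2, the other end of the chain. The alkyne is chloroethyne: C5 carries the chlorine atom and C6 the hydrogen atom. N2 joins the chlorine-bearing C5, and N9 joins the hydrogen-bearing C6. The product is a five-membered ring of N9, N7, N2, C5 and C6 with no formal charge. One level serves throughout, B3LYP-D3(BJ)/def2-SVP, and the energies are electronic; barriers are heights above the separated molecules; every structure stays as optimised in the gas phase; a solvent model changes the energy alone. For this step a barrier of 20.3 kcal/mol in the gas phase stands beside one of 21.3 kcal/mol in a conductor-like polarizable continuum model of acetonitrile; that makes a shift of +1.0 kcal/mol. In the class as counted, 406 steps, the shifts centre on a median of +3.6 kcal/mol, with eight of ten inside +1.4 kcal/mol to +5.9 kcal/mol; this step is one of the counted; it lies below that span. When a further step of the class is taken up, the estimate of the barrier in the conductor-like model of acetonitrile is the value in the gas phase plus 3.6 kcal/mol, in most cases within 2.3 kcal/mol (so far does the span reach from its median); no error of a continuum model is in that margin, only the spread of the shift; at 2.3 kcal/mol the margin is over half of the median's 3.6 kcal/mol: the rule says which way the barrier shifts rather than how far. This step's barrier by the rule is 20.3 kcal/mol plus 3.6 kcal/mol, which is 23.9 kcal/mol, while the conductor-like model of acetonitrile gives 21.3 kcal/mol; the gap, 2.6 kcal/mol, lies outside the margin; the barrier in the gas phase, left as it is, lies 1.0 kcal/mol from the value computed in the conductor-like model of acetonitrile: nearer than the rule's estimate.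

How often such an estimate holds was counted on some computed cases of the class; for further cases it may hold less often.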